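Two bonds to track in `Fc1cc(F)cc([C:8]2=[CH:3][CH:4]=[CH:5][C@@H:7]2[SiH3:2])c1>>Fc1cc(F)cc([C@@:8]2([SiH3:2])[CH:3]=[CH:4][CH:5]=[CH:7]2)c1`: Si2-C8 has to form and Si2-C7 has to break. As drawn, from left to right, this step is a [1,5]-sigmatropic shift of a silyl group around a cyclopentadiene ring.

Reactant first, going round the ring: C8, C3, C4, C5, C7, then back to C8. As drawn, the two ring double bonds lie between C8 and C3 and between C4 and C5. C7 is the one saturated ring carbon. It bears one hydrogen and the silyl group, it has C5 and C8 as its ring neighbours, and it is drawn as a stereocentre. Si2 carries three hydrogens, and its one bond to carbon goes to C7. C8 has no hydrogen; its substituent outside the ring is a difluorophenyl group, with both fluorine atoms meta to the carbon attached to C8. C3, C4 and C5 each bear one hydrogen.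

C7 and C8 are directly bonded, so the silicon ends up on the ring atom next door, the one that holds the aryl group. The ring's double bonds have to shift with it, and four ring bonds change order. C7-C5 rises to a double bond. C3-C4 rises to a double bond. C8-C3 drops to a single bond. C4-C5 drops to a single bond.

New in the product: C8 is now the saturated ring carbon, bearing Si2 and the aryl group, and C7 is an alkene carbon that keeps its hydrogen.

Both barriers are electronic energies in the gas phase, counted from the reactant at its lowest located minimum, on geometries from B3LYP-D3(BJ)/def2-SVP. From B3LYP-D3(BJ)/def2-SVP to ωB97M-V/def2-TZVP this step's barrier goes from 17.2 kcal/mol to 14.6 kcal/mol: by -2.6 kcal/mol. The 212 steps of its class computed alike show -1.7 kcal/mol in the median for that change, eight of ten between -2.6 kcal/mol and -1.3 kcal/mol: this step lies at the lower edge of that span. For a next step of this class computed alike: add the class's median to the barrier at B3LYP-D3(BJ)/def2-SVP and allow for 0.9 kcal/mol: so near the sum came to the barrier at ωB97M-V/def2-TZVP in eight of ten or more of these steps. Tried on this step: 15.5 kcal/mol expected, 14.6 kcal/mol found at ωB97M-V/def2-TZVP: off by 0.9 kcal/mol, inside the allowance.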